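Start with what the forecaster had on its desk: the two structures, the bonds that change, the level and the medium. It had no number from the calculation, so it could not see a barrier, a length or a bond order. You have the same view now. Here is the step as drawn: `C1CC[CH:6]=[N+:5]([O-:4])C1.CC[C:8]#[C:2]C>>CC[C:8]1=[C:2](C)[O:4][N:5]2CCCC[C@@H:6]21`.

As drawn, from left to right, this step is a 1,3-dipolar cycloaddition of a nitrone to an alkyne.

Partner A is `[O-:4][N+:5]1=[CH:6]CCCC1`, which bears O4, N5 and C6, and partner B is `C[C:2]#[C:8]CC`, which bears C2 and C8.

Read the left side with me. In partner A a six-membered ring holds N5 and C6, joined by a double bond. N5 carries a formal plus charge, and O4, bound to it, a formal minus charge. In partner B, C8 and C2 share a triple bond; C8 bears an ethyl group and C2 a methyl group. Now the right side. Two bonds form, C6-C8 and O4-C2, and they close a five-membered ring of O4, N5, C6, C8 and C2. C6-N5 drops to a single bond, and C8-C2 ends as a double bond.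

What did the forecaster make of this? The forecaster reasoned that partner B carried no group to bias the frontier orbitals, and that alkynes needed more distortion than alkenes. The forecaster concluded that the interaction would be weak, and that the ethyl and methyl groups would add cost at both ends. It guessed one figure for the barrier above the complex of the two partners.

And the lengths? The forecaster mistook the nitrone carbon for the more nucleophilic end, which in a nitrone is the oxygen, and it reasoned that C6-C8 would be shorter than O4-C2 at the transition state. The forecaster judged that the ethyl group on C8 would leave that order in place. It guessed a length for each of the two. The forecaster reasoned that two sigma bonds replacing two pi bonds would make the step appreciably exothermic, and that the transition state would therefore be early.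

What does the calculation find along the path? The path has a single stage. Its saddle point has a single imaginary frequency of 366i cm-1. Of the stretching of the two forming bonds in the imaginary mode, C6-C8 makes up 56%.

Now to the energies. The level is ωB97M-V/def2-TZVP//B3LYP-D3(BJ)/def2-SVP in the gas phase, the energies are given in enthalpy and a barrier is counted from the complex of the two partners, unless something else is named. What does it cost to bend each partner into its saddle-point shape? The electronic distortion energy of partner A at B3LYP-D3(BJ)/def2-SVP in the gas phase, 11.4 kcal/mol, and that of partner B, 11.8 kcal/mol, are about the same. And how does the bill close? The 11.4 kcal/mol of electronic energy to distort partner A, the 11.8 kcal/mol of electronic energy to distort partner B and the electronic interaction energy of -16.4 kcal/mol between them add up to the barrier of 6.8 kcal/mol in electronic energy above the separated molecules at B3LYP-D3(BJ)/def2-SVP in the gas phase.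

Now the figure you came for. The calculation arrives at a 17.4 kcal/mol barrier in enthalpy above the complex of the two partners at ωB97M-V/def2-TZVP//B3LYP-D3(BJ)/def2-SVP in the gas phase. The blind forecast of 20.0 kcal/mol for the barrier in enthalpy above the complex of the two partners at ωB97M-V/def2-TZVP//B3LYP-D3(BJ)/def2-SVP in the gas phase came out 2.6 kcal/mol too high. What waits at the far end? Beyond the saddle point comes a reaction energy that comes to -39.5 kcal/mol in enthalpy between the minima at the two ends of the path at ωB97M-V/def2-TZVP//B3LYP-D3(BJ)/def2-SVP in the gas phase.

Turn to the two new bonds, one at a time. Take C6-C8. The path ends with C6-C8 measuring 1.53 Å at the product end of the path. Go back along the path and you find C6-C8 measuring 2.22 Å at the transition state. On this bond, the forecast of 2.20 Å for C6-C8 came out 0.02 Å too short, which counts as a hit.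

Now O4-C2. The path ends with O4-C2 measuring 1.39 Å at the product end of the path. Back at the saddle point, the optimised structure has O4-C2 measuring 2.13 Å at the transition state. The forecast of 2.40 Å for O4-C2 came out 0.27 Å too long. The guess that C6-C8 would be shorter than O4-C2 at the transition state did not hold.

How far have the bonds come by then? The bond orders are of Wiberg's kind, in the IAO basis and the charges are IAO charges, at B3LYP-D3(BJ)/def2-SVP. Among the bonds already present, the computed structure has C6-N5 with a bond order of 1.37 at the transition state, C8-C2 with a bond order of 2.43 and O4-N5 with a bond order of 1.21. For the new bonds, the bond order of C6-C8 at the transition state, 0.32, and that of O4-C2, 0.29, are about the same. C6-C8 has made 33% of its change in bond order at the transition state, and O4-C2 has made 29% of its change in bond order. The two forming bonds have made 31% of their change in bond order on average, with a synchronicity of 0.93 at the transition state.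

What does the transition state look like, then? The blind forecast that the transition state would be early holds: this is an early transition state.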